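The ring of atoms in which the bonds change at the saddle point of `C/[C:4](O)=[C:7](\N)[CH:8]=O>>C[CH:4](O)[C:7](N)=[C:8]=O` has four members: C4, C7, C8 and H8. The class of this step gathers steps that start from one molecule, drawn from a public data set and recomputed at one level, in each of which, as here, a carbon-hydrogen bond forms, a carbon-hydrogen bond breaks, a carbon-carbon single bond becomes a double bond and a carbon-carbon double bond becomes a single bond. Membership goes by the changing bonds and by which of them share an atom, not by what else the molecule bears; the largest member has 8 non-hydrogen atoms.

The reactant `C/[C:4](O)=[C:7](\N)[CH:8]=O` is an enol and an aldehyde in one molecule. Its carbon-carbon double bond joins C4 and C7. C4 carries a methyl group and a hydroxyl group. C7 carries an amino group and the formyl carbon C8, and as drawn the methyl and amino groups lie on the same side of the double bond. C8 bears a doubly bonded oxygen and the formyl hydrogen H8. C4 and C8 are linked through C7 and share no bond of their own. Between these two carbons H8 changes partner: C8-H8 breaks and C4-H8 forms. In the same step C7-C8 rises to a double bond and C4-C7 drops to a single bond. The product `C[CH:4](O)[C:7](N)=[C:8]=O` is a ketene: C7, C8 and the oxygen are now joined by two adjacent double bonds, and C4 is a saturated carbon bearing the former H8 beside its methyl and hydroxyl groups.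

In this class one molecule passes through the saddle point; level, geometries and harmonic frequencies: B3LYP-D3(BJ)/def2-SVP; an ideal gas, 298.15 K, 1 atm; barriers count from the minimum at the reactant end of the path. Three terms lead from the electronic barrier to the free energy of activation: zero-point energy, thermal enthalpy, and minus the temperature times the entropy, each as a change. This step has an electronic barrier of 61.7 kcal/mol; in free energy it stands at 58.3 kcal/mol: a correction of -3.4 kcal/mol. Four in five of 194 counted steps of the class show a correction from -4.5 kcal/mol to -2.9 kcal/mol, median -3.8 kcal/mol; this step's correction lies inside that range. With only the electronic barrier of a further step in hand: take off 3.8 kcal/mol, keep 0.9 kcal/mol as margin; at least four of five counted steps lay inside. The rule's answer for this step is 57.9 kcal/mol, the calculated barrier 58.3 kcal/mol; they part by 0.4 kcal/mol: inside the margin.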